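Let us start with what stands on the board: `C[N+:2](=[CH2:8])[CH2-:4].Fc1ccccc1C[C:1]#[CH:6]>>C[N:2]1[CH2:8][CH:6]=[C:1](Cc2ccccc2F)[CH2:4]1`. On the left, N2 carries a methyl group and a formal positive charge, and it is bonded to two methylene ends. C8 is drawn with a double bond to N2, and C4 bears the formal negative charge. On the other partner, C6 carries only its hydrogen, while C1 carries a methylene group linked to a benzene ring, with a fluorine on the ring carbon next to that link. Reading across to the right side, C8-C6 forms and C4-C1 forms, so a ring of five atoms closes through N2, and C8-N2 drops to a single bond. C6-C1 is drawn triple on the left and double on the right.

The step drawn here, read from left to right, is a 1,3-dipolar cycloaddition of an azomethine ylide to an alkyne.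

We locate the saddle point and the minima on both sides at B3LYP-D3(BJ)/def2-SVP, and each other level is a single point on those geometries. At the saddle point the reacting atoms form a ring of five atoms. How high is this saddle point? What does each of the other levels give for it? And how far does each of those numbers lie from the one at the geometry's own level?

The setting, unless another is named: electronic energy, B3LYP-D3(BJ)/def2-SVP, the gas phase, with a barrier measured from the complex of the two partners. For this step the calculation finds a barrier that comes to 3.5 kcal/mol above the complex of the two partners, in electronic energy at B3LYP-D3(BJ)/def2-SVP in the gas phase. The first single point brings a barrier that comes to 4.5 kcal/mol above the complex of the two partners, in electronic energy at B3LYP/def2-SVP//B3LYP-D3(BJ)/def2-SVP in the gas phase. The second brings a barrier that comes to 3.7 kcal/mol above the complex of the two partners, in electronic energy at M06-2X/6-31G(d)//B3LYP-D3(BJ)/def2-SVP in the gas phase. The third brings a barrier that comes to 3.0 kcal/mol above the complex of the two partners, in electronic energy at PBE0-D3(BJ)/def2-TZVP//B3LYP-D3(BJ)/def2-SVP in the gas phase.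

Now the two ends of the path: how much energy separates them? Starting again from the geometry's own level, we have a -79.5 kcal/mol reaction energy between the minima at the two ends of the path, in electronic energy at B3LYP-D3(BJ)/def2-SVP in the gas phase. The first single point returns a -80.9 kcal/mol reaction energy between the minima at the two ends of the path, in electronic energy at B3LYP/def2-SVP//B3LYP-D3(BJ)/def2-SVP in the gas phase. The second returns a -85.7 kcal/mol reaction energy between the minima at the two ends of the path, in electronic energy at M06-2X/6-31G(d)//B3LYP-D3(BJ)/def2-SVP in the gas phase. The third returns a -85.2 kcal/mol reaction energy between the minima at the two ends of the path, in electronic energy at PBE0-D3(BJ)/def2-TZVP//B3LYP-D3(BJ)/def2-SVP in the gas phase.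

We come back to the barrier and take the shifts, keeping to the same order of levels.

Set against B3LYP-D3(BJ)/def2-SVP, M06-2X/6-31G(d)//B3LYP-D3(BJ)/def2-SVP moves the barrier, counted from the complex of the two partners, by 0.2 kcal/mol: the two values count as about the same; both barriers are in electronic energy in the gas phase.

For the remaining single point, set against B3LYP-D3(BJ)/def2-SVP, PBE0-D3(BJ)/def2-TZVP//B3LYP-D3(BJ)/def2-SVP moves the barrier, counted from the complex of the two partners, by 0.5 kcal/mol: the two values count as about the same; both barriers are in electronic energy in the gas phase. Outside that comparison, ωB97M-V/def2-TZVP, which benchmarks usually find more accurate, gives this step a reaction energy of -82.1 kcal/mol on the same geometries.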